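Start with the bonds that have to be made and broken, and read them off the step as drawn: `COC(=O)[C:1]([C:9](F)=[CH2:4])=[N+:3]=[N-:2]>>COC(=O)[C:1]1=[C:9](F)[CH2:4][N:2]=[N:3]1`. As drawn, from left to right, this step is a 1,5-electrocyclisation of a vinyldiazo compound to a 3H-pyrazole. What has to be made? C4-N2 is the new bond, and it joins the methylene end of the alkene to the outer nitrogen of the diazo group. What has to be broken? Compare the two sides and you find that every pair of atoms joined on the left is still joined on the right, with no link gone. The changes you do see are changes of drawn bond order. C4-C9 drops to a single bond, and C9-C1 rises to a double bond. The carbon-nitrogen bond of the diazo group is drawn double on the left and single on the right. What are the two molecules? On the left you have an open chain, a diazo ester with a formal positive charge on N3 and a formal negative charge on N2. On the right you have a five-membered ring of three carbons and two nitrogens, with no formal charges. And what sits at the reacting atoms? C1 carries the methyl ester group, C9 carries the fluorine, and C4 carries two hydrogens on both sides of the arrow. All energies are electronic energies in the gas phase; both levels are run on one set of geometries, from B3LYP-D3(BJ)/def2-SVP; reaction energies are differences between the reactant and the product, each at its lowest located minimum. At M06-2X/def2-TZVP this step's reaction energy is 2.4 kcal/mol; at ωB97M-V/def2-TZVP it is -1.7 kcal/mol; that is a shift of -4.1 kcal/mol; the two levels give the reaction energy opposite signs. In this class, with 97 steps counted, shifts run from -4.5 kcal/mol to -3.5 kcal/mol in eight cases of ten, with a median of -3.8 kcal/mol; this step, one of those counted, lies inside that span. As to a further step of the class, take 3.8 kcal/mol off its reaction energy at M06-2X/def2-TZVP to estimate the one at ωB97M-V/def2-TZVP, give or take 0.7 kcal/mol, as far as that span reaches from the median; the margin is on the shift between the two levels alone, not on how accurate either level is. Applied to this step, the rule turns 2.4 kcal/mol into -1.4 kcal/mol (less 3.8 kcal/mol); the value computed at ωB97M-V/def2-TZVP is -1.7 kcal/mol; 0.3 kcal/mol apart, inside the margin.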